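Which bonds between the labelled atoms have to change in the step `COC(=O)[C:5]1=[C:2](c2ccco2)[N:9](C)[C:10](=[O:1])[C:8]1=[O:6]>>COC(=O)[C:5](/[C:2](c1ccco1)=[N:9]/C)=[C:8]=[O:6].[C-:10]#[O+:1]`, and what barrier does it carry?

The bonds that have to break are N9-C10 and C10-C8, and the bonds that change their order are N9-C2, C10-O1, C8-C5 and C5-C2. As drawn, from left to right, this step is a loss of carbon monoxide from a pyrrole-2,3-dione to an imidoylketene.

The reactant `COC(=O)[C:5]1=[C:2](c2ccco2)[N:9](C)[C:10](=[O:1])[C:8]1=[O:6]` holds a ring of five atoms, joined in the sequence C5, C2, N9, C10, C8 and back to C5. C5 and C2 share the double bond of this ring. C5 bears the methyl ester group, C2 bears a furan ring attached through the carbon beside the furan oxygen, and N9 bears a methyl group. C10 and C8 are neighbouring carbonyl carbons of the ring, with O1 on C10 and O6 on C8. N9 links C2 to the carbonyl carbon C10.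

C10 is held in the ring by two bonds, one to N9 and one to C8, and these are the two that break. C10 and O1 leave as carbon monoxide, `[C-:10]#[O+:1]`, drawn with a formal negative charge on C10 and a formal positive charge on O1. C10-O1 rises to a triple bond. The ring is open in the other product, `C/[N:9]=[C:2](/[C:5](=[C:8]=[O:6])C(=O)OC)c1ccco1`. N9-C2 rises to a double bond, which makes an imine with the methyl group on N9 and the furan ring on C2. C5-C2 drops to a single bond. C8-C5 rises to a double bond, and C8 now carries two double bonds, one to C5 and one to O6, as the ketene unit, with the ester group on C5.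

The geometries come from B3LYP-D3(BJ)/def2-SVP; the barriers, electronic energies in the gas phase, count from the reactant at its lowest located minimum. -5.3 kcal/mol: by so much this step's barrier moves from B3LYP-D3(BJ)/def2-SVP, 48.8 kcal/mol, to ωB97M-V/def2-TZVP, 43.5 kcal/mol. Over 125 steps of the class, computed alike, that change has a median of -2.7 kcal/mol; its middle eight tenths run from -3.6 kcal/mol to -1.7 kcal/mol: this step lies under the lower end of that span. What to allow for on a next step of this class computed alike: 1.0 kcal/mol around the barrier at B3LYP-D3(BJ)/def2-SVP with the class's median added, as in eight of ten or more of these steps. For this step the sum is 46.1 kcal/mol and the barrier at ωB97M-V/def2-TZVP 43.5 kcal/mol: 2.6 kcal/mol apart, outside the allowance; taken as it is, the barrier at B3LYP-D3(BJ)/def2-SVP misses that at ωB97M-V/def2-TZVP by 5.3 kcal/mol; this step is one of the 125 steps counted.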